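The drawing already shows which groups flank the reacting atoms: `c1ccc([C:5]#[N+:3][S-:2])cc1.Fc1ccccc1[C:6]#[CH:7]>>Fc1ccccc1-[c:6]1[s:2][n:3][c:5](-c2ccccc2)[cH:7]1`. In the nitrile sulfide, C5 carries a phenyl group and is joined by a triple bond to N3, which bears the formal positive charge, while the terminal S2 bears the formal negative charge. In the alkyne, C7 is the terminal carbon with its hydrogen, and C6 carries a phenyl ring with fluorine at the ortho position. Two bonds form, C5-C7 and S2-C6. The product holds a five-membered ring.

The step drawn here, read from left to right, is a 1,3-dipolar cycloaddition of a nitrile sulfide to an alkyne.

The forecaster reasoned that the dipole was high in energy, with a small frontier-orbital gap toward alkynes. The forecaster thought that the phenyl group and the fluorophenyl group would lower the cost of bending both linear partners. One would then expect a low bond-forming barrier. The forecaster argued that two pi bonds were traded for two sigma bonds. It reasoned that an aromatic ring was created and an unstable dipole consumed. A strongly negative reaction energy should result.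

For the height of the barrier, the setting, unless another is named: electronic energy, ωB97M-V/def2-TZVP//B3LYP-D3(BJ)/def2-SVP, the gas phase, with a barrier measured from the separated molecules. The calculation arrives at a barrier of 11.6 kcal/mol at ωB97M-V/def2-TZVP//B3LYP-D3(BJ)/def2-SVP in the gas phase, in electronic energy, above the separated molecules. The blind forecast of 9.0 kcal/mol for the barrier in electronic energy above the separated molecules at ωB97M-V/def2-TZVP//B3LYP-D3(BJ)/def2-SVP in the gas phase proved 2.6 kcal/mol too low.

What does that number become as the kind of energy changes? The first step along this series brings a barrier of 11.8 kcal/mol at ωB97M-V/def2-TZVP//B3LYP-D3(BJ)/def2-SVP in the gas phase, in electronic energy with zero-point energy, above the separated molecules. The enthalpy of activation is the difference in enthalpy between the saddle point and the separated molecules, which is the electronic energy plus the zero-point and thermal terms. The next value is a barrier of 11.9 kcal/mol at ωB97M-V/def2-TZVP//B3LYP-D3(BJ)/def2-SVP in the gas phase, in enthalpy, above the separated molecules. Turning to free energy, the calculation yields a barrier of 23.2 kcal/mol at ωB97M-V/def2-TZVP//B3LYP-D3(BJ)/def2-SVP in the gas phase, in free energy (harmonic, 1 atm), above the separated molecules. The treatment of the low modes brings a barrier of 25.0 kcal/mol at ωB97M-V/def2-TZVP//B3LYP-D3(BJ)/def2-SVP in the gas phase, in free energy (low modes after Grimme, 1 atm), above the separated molecules. A change of standard state then leads to a barrier of 23.1 kcal/mol at ωB97M-V/def2-TZVP//B3LYP-D3(BJ)/def2-SVP in the gas phase, in free energy (low modes after Grimme, 1 M), above the separated molecules.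

How far does the choice of level reach, for one set of structures? Side by side, with the saddle point and the minima on both sides kept as optimised at B3LYP-D3(BJ)/def2-SVP, the barrier in electronic energy above the separated molecules in the gas phase comes to 6.6 kcal/mol at B3LYP-D3(BJ)/def2-SVP, 12.5 kcal/mol at M06-2X/6-311+G(d,p), 11.5 kcal/mol at M06-2X/6-31G(d), 13.3 kcal/mol at M06-2X/def2-TZVP and 11.6 kcal/mol at ωB97M-V/def2-TZVP.

Continuum models come last: the barrier, counted from the separated molecules, rises by 2.1 kcal/mol on the way from the gas phase into the SMD (solvation model based on density) continuum model of toluene, at B3LYP-D3(BJ)/def2-SVP, in electronic energy, and the barrier, counted from the separated molecules, rises by 2.5 kcal/mol on the way from the gas phase into the SMD (solvation model based on density) continuum model of acetonitrile, at B3LYP-D3(BJ)/def2-SVP, in electronic energy.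

Where does the step lead? The path ends with a -79.9 kcal/mol reaction energy at ωB97M-V/def2-TZVP//B3LYP-D3(BJ)/def2-SVP in the gas phase, in electronic energy, between the minima at the two ends of the path. The two sides, taken apart, show a -86.4 kcal/mol reaction energy at ωB97M-V/def2-TZVP//B3LYP-D3(BJ)/def2-SVP in the gas phase, in electronic energy, between the separate, relaxed molecules of the two sides. The blind forecast of -68.0 kcal/mol for the reaction energy in electronic energy between the separate, relaxed molecules of the two sides at ωB97M-V/def2-TZVP//B3LYP-D3(BJ)/def2-SVP in the gas phase proved 18.4 kcal/mol too high.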